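What barrier does the calculation give for the step `CN(C)C[C:6](N)=[O:4].[H][H]>>CN(C)C[CH:6](N)[OH:4]`, where does that barrier stand among the steps of its class, and what is to be allowed for on a next step of that class?

In this step two bonds have to be made, C6-Ha and O4-Hb, one has to be broken, Hb-Ha, and C6-O4 drops to a single bond. By its class are meant the steps of two public data sets, computed anew, that share its pattern of bonds formed, broken and changed in order between the same elements.

The organic reactant, `CN(C)C[C:6](N)=[O:4]`, is a primary amide with a tertiary amine in its side chain. Its carbonyl carbon, C6, carries three groups as drawn: the doubly bonded oxygen O4, an unsubstituted amino group and a methylene group. That methylene group is joined to a nitrogen that bears two methyl groups, so the molecule holds two nitrogen atoms, and neither of them is a reacting atom. C6-O4 is the one double bond of the molecule. The other reactant, `[H][H]`, is dihydrogen, and Hb-Ha is its one bond. Neither molecule carries a formal charge, and neither contains a ring.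

The reaction is an addition of dihydrogen across the carbon-oxygen double bond of the amide: Ha goes to the carbon C6 and Hb goes to the oxygen O4. The product, `CN(C)C[CH:6](N)[OH:4]`, has C6-Ha and O4-Hb as its new bonds: C6 now bears a hydrogen, a hydroxy group, the amino group and the methylene group. At the saddle point the reacting atoms C6, O4, Hb and Ha form a ring of four atoms.

Both barriers are electronic energies in the gas phase, counted from the separated molecules, on geometries from B3LYP-D3(BJ)/def2-SVP. The barrier of this step: 68.2 kcal/mol at B3LYP/def2-SVP; 66.0 kcal/mol at B3LYP-D3(BJ)/def2-SVP; the move, -2.2 kcal/mol. The class's own record, 44 steps computed alike: a median move of -2.2 kcal/mol, eight of ten from -2.7 kcal/mol to -1.7 kcal/mol: this step lies inside that span. What to allow for on a next step of this class computed alike: 0.5 kcal/mol around the barrier at B3LYP/def2-SVP with the class's median added, as in eight of ten or more of these steps. For this step too the sum came within the allowance: 66.0 kcal/mol, 0.0 kcal/mol from its barrier at B3LYP-D3(BJ)/def2-SVP; without the median added the miss is 2.2 kcal/mol; this step is itself among the 44 steps counted.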